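Question: which bonds change in this step, and what barrier does the calculation give for it?

In `C[N+:9]([CH-:1][C:3](C1CC1)=[CH2:2])=[CH2:8]>>C[N:9]1[CH:1]=[C:3](C2CC2)[CH2:2][CH2:8]1` the nitrogen N9 carries a methyl group and stands between C1 and C8, and C3, the neighbour of C1, carries a cyclopropyl ring. As drawn, from left to right, this step is a 1,5-electrocyclisation of a C-vinyl azomethine ylide.

The chain of reacting atoms in the reactant `[CH2:2]=[C:3]([CH-:1][N+:9](=[CH2:8])C)C1CC1` runs C8, N9, C1, C3, C2. C8 is a methylene end, joined to N9 by a double bond. N9 bears the formal positive charge. C1 bears one hydrogen and the formal negative charge. C3 is joined to C1 by a single bond and to C2 by a double bond, and C2 is the second methylene end. The two ends of the chain, C8 and C2, share no bond in the reactant.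

C8-C2 forms and closes the chain into a ring. C1-C3 rises to a double bond. N9-C8 drops to a single bond. C3-C2 drops to a single bond. The cyclopropyl ring is a substituent on C3, and none of its bonds is among those that change; the same goes for the methyl group on N9.

What is new in the product `C[N:9]1[CH:1]=[C:3](C2CC2)[CH2:2][CH2:8]1` is a five-membered ring with one nitrogen in it and a double bond inside that ring, and the molecule carries no formal charges. N9 now bears three single bonds, one of them to its methyl group. C1 bears one hydrogen and the double bond to C3, C3 bears the cyclopropyl ring, and C2 and C8 are methylene groups joined to each other.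

Counted from the reactant at its lowest located minimum: electronic energies, gas phase, geometries from B3LYP-D3(BJ)/def2-SVP throughout. Between B3LYP/def2-SVP and B3LYP-D3(BJ)/def2-SVP this step's barrier moves by -0.4 kcal/mol: from 10.1 kcal/mol to 9.7 kcal/mol. Among the 93 steps of its class computed alike the median move is -0.5 kcal/mol; between -1.0 kcal/mol and +0.1 kcal/mol lie eight of ten: this step lies inside that span. Between B3LYP/def2-SVP and B3LYP-D3(BJ)/def2-SVP the class's median move is small, -0.5 kcal/mol: on a next step of this class computed alike it is the allowance that counts: 0.6 kcal/mol around the barrier at B3LYP/def2-SVP with the median added, as in eight of ten or more of these steps. For this step too the sum came within the allowance: 9.6 kcal/mol, 0.1 kcal/mol from its barrier at B3LYP-D3(BJ)/def2-SVP; without the median added the miss is 0.4 kcal/mol; this step is itself among the 93 steps counted.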